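`[cH:5]1[cH:10][n:6][n:1][cH:7][n:2]1.C/[CH:3]=[CH:4]/[N+](=O)[O-]>>C[C@@H:3]1[C@H:10]2[CH:5]=[N:2][C@H:7]([N:1]=[N:6]2)[C@H:4]1[N+](=O)[O-]`

`[cH:5]1[cH:10][n:6][n:1][cH:7][n:2]1.C/[CH:3]=[CH:4]/CO>>C[C@@H:3]1[C@H:10]2[CH:5]=[N:2][C@H:7]([N:1]=[N:6]2)[C@H:4]1CO`

As drawn, from left to right, either reaction is a Diels-Alder reaction of an azine with an alkene or allene.

The single change between the two structures is the group on C4: a nitro group in the nitro member, a hydroxymethyl group in the hydroxymethyl member. This group sits directly on an atom that gains a bond. Everything else is common to both reactions. The azine is a triazine, a six-membered ring of C5, C10, N6, N1, C7 and N2, in which N6 and N1 are adjacent and N2 stands between C7 and C5. The alkene has a double bond between C3 and C4, drawn trans, and carries a methyl group on C3. The new bonds C10-C3 and C7-C4 form, joining the alkene to C10 and C7, which are opposite atoms of the ring. No bond breaks as drawn. C3-C4 drops to a single bond. C10-N6, N1-C7, C5-C10 and C7-N2 each drop to a single bond. N6-N1 and C5-N2 each rise to a double bond. Each product is a bicycle with C10 and C7 as bridgeheads, linked by three two-atom bridges: C3-C4, N6-N1 and C5-N2. The methyl group remains on C3, and the group that differs remains on C4.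

Two barriers that lie 1.0 kcal/mol or less apart count as too close to call; each structure is optimised at B3LYP-D3(BJ)/def2-SVP, and the harmonic frequencies are computed on it at the same level; both members' barriers are counted from the separated molecules; the barriers are given at B3LYP-D3(BJ)/def2-SVP, in the gas phase, all of them; 298.15 K and 1 atm, ideal gas, are the conditions of the free energies; the free energy, unlike the electronic energy, counts that two separate molecules give up free motion to reach one saddle point.

In electronic energy, the nitro member has a barrier of 17.2 kcal/mol and the hydroxymethyl member one of 13.2 kcal/mol, a gap of 4.0 kcal/mol with the hydroxymethyl member as the lower.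

In free energy the calculation gives 32.7 kcal/mol for the nitro member and 29.4 kcal/mol for the hydroxymethyl member: the two lie 3.3 kcal/mol apart, and the hydroxymethyl member has the lower barrier.

Between electronic energy and free energy the two barriers move by +15.5 kcal/mol (the nitro member) and +16.2 kcal/mol (the hydroxymethyl member); with its sign, as the hydroxymethyl member's barrier less the nitro member's, the gap reads -4.0 kcal/mol and then -3.3 kcal/mol: a move of 0.7 kcal/mol.

Across 319 counted pairs of 277 reactions in this class, the median size of a barrier's move is 15.9 kcal/mol, that of a gap's move 0.6 kcal/mol; 1.1 kcal/mol or less is the move of eight gaps in ten; 193 of the pairs have a gap that is called in electronic energy: in free energy the order is kept in 157 of these, turned round in none and too close to call in 36; this pair is among those counted.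

Turning to a further pair of the class, the estimate of the gap in free energy is the gap in electronic energy, to within 1.1 kcal/mol in eight cases of ten; a barrier by itself moves by 15.9 kcal/mol in the median, at least twice as far as a gap (0.6 kcal/mol); the 1.1 kcal/mol comes from the spread of the gaps' moves and says nothing of the error of the harmonic treatment.

The gap of this pair moves by 0.7 kcal/mol, which lies within the 1.1 kcal/mol that covers eight cases of ten; and the order stands: the lower barrier is the hydroxymethyl member's in electronic energy and in free energy.

How often such an estimate holds was counted on some computed cases of the class; for further cases it may hold less often.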